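Which bonds change when this azide meets this alkyne, and how high is the barrier of the step?

Start with the drawing and with what sits at each reacting atom: `C[N:8]=[N+:5]=[N-:7].C1COC(C[C:2]#[CH:3])O1>>C[n:8]1[n:5][n:7][c:2](CC2OCCO2)[cH:3]1`. The step drawn here, read from left to right, is a 1,3-dipolar cycloaddition of an azide to an alkyne. On the left stand two molecules. One is methyl azide, a chain of three nitrogens: N8 carries the methyl group, the central N5 carries a formal positive charge, and the terminal N7 carries a formal negative charge. The other is a terminal alkyne. Its C3 carries a hydrogen, and its C2 carries a methylene group, which links the triple bond to the acetal carbon of a dioxolane ring. Two bonds form: N8-C3 and N7-C2. On the right, N8, N5, N7, C2 and C3 make up a neutral triazole ring of five atoms. C3 stands between N8 and C2 and bears the hydrogen, while C2 stands beside N7 and bears the methylene group. The triple bond C3-C2 and the double bonds N8-N5 and N5-N7 of the drawing on the left are now bonds of that ring.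

All barriers rest on electronic energies from B3LYP-D3(BJ)/def2-SVP; as its zero a barrier has the separated molecules; nothing was optimised in a solvent model: the gas-phase geometries are kept, and the energy in such a model is computed on them as they are. This step's barrier stands at 15.0 kcal/mol in the gas phase and at 16.7 kcal/mol in a conductor-like polarizable continuum model of acetonitrile: a change of +1.7 kcal/mol. Looking at all 486 counted steps of this class, eight of ten shifts lie from +1.0 kcal/mol to +3.1 kcal/mol, around a median of +2.0 kcal/mol; this step, itself counted, lies within that span. Turning to a further step of this class, the estimate of the barrier in the conductor-like model of acetonitrile is the value in the gas phase plus 2.0 kcal/mol, in most cases within 1.1 kcal/mol, the span's greatest distance from the median; the margin speaks of the shift alone and leaves open whether the continuum model is right; more than half of the median shift is margin here (1.1 kcal/mol of 2.0 kcal/mol): the direction carries to a further step, the size much less so. Carried out on this step, the rule gives 15.0 kcal/mol plus 2.0 kcal/mol, that is 17.0 kcal/mol; the barrier computed in the conductor-like model of acetonitrile is 16.7 kcal/mol, so that 0.3 kcal/mol lies between the two, inside the margin; without the 2.0 kcal/mol of the rule the gap is 1.7 kcal/mol.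

How often such an estimate holds was counted on some computed cases of the class; for further cases it may hold less often.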